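What could a forecaster see here, and what stayed hidden? It had the drawn reaction, `[C-:1]#[O+:5].N[C:6](=[NH:8])[NH2:9]>>[H]/[N:9]=[C:6](/N)[NH:8][CH:1]=[O:5]`, with the bonds that change, the level and the medium. Every number of the calculation stayed hidden from it. Partner A is `[C-:1]#[O+:5]`, which bears C1 and O5, and partner B is `[NH:8]=[C:6](N)[NH2:9]`, which bears H9, C6, N8 and N9. On the drawing, C1 carries O5, while N8 and N9 both sit on C6, and H9 sits on N9. The C1-H9 bond and the N8-C1 bond form, and the N9-H9 bond breaks. Five of the six named atoms, C1, N8, C6, N9 and H9, close a ring at the transition state, and the C1-O5 bond lies outside it.

The forecaster reasoned that carbon monoxide was a poor electrophile at carbon. It thought that this carbon would be reluctant to accept a proton. It argued that the nitrogen lone pair was delocalised over the guanidine. The hydrogen transfer should be costly on both counts. Both partial bonds would have to be well advanced before the system won back energy from the new amide. From these costs the forecaster guessed a barrier. It pictured the C1-H9 bond and the N8-C1 bond at midway stages, and the transition state should sit centrally on the path.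

Is there a saddle point, and what moves in it? The optimised structure has a single imaginary frequency of 1357i cm-1. In that mode, N9-H9 makes up 56% of the stretching of the three forming and breaking bonds in the imaginary mode, C1-H9 makes up 43% of the stretching of the three forming and breaking bonds in the imaginary mode and N8-C1 makes up 1% of the stretching of the three forming and breaking bonds in the imaginary mode. The departing hydrogen is the place to begin: the reactant end has N9-H9 at 1.02 Å at the reactant end of the path, and the transition state has N9-H9 at 1.43 Å at the transition state. On the carbon side, the structure has C1-H9 at 1.37 Å; the forecast of 1.45 Å for C1-H9 was 0.08 Å too long, which counts as a hit. The remaining new bond needs its own check, and the same structure has N8-C1 at 1.96 Å. The forecast of 1.75 Å for N8-C1 was 0.21 Å too short.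

Then comes the height of the climb, and the terms have to be fixed beforehand: unless something else is named, an energy here is an electronic energy at ωB97M-V/def2-TZVP on geometries from B3LYP-D3(BJ)/def2-SVP in the gas phase, and a barrier is counted from the complex of the two partners. Which pair of frontier orbitals lies closer? The gap from the HOMO of partner B to the LUMO of partner A at B3LYP-D3(BJ)/def2-SVP, 5.4 eV, is smaller than the gap from the HOMO of partner A to the LUMO of partner B at B3LYP-D3(BJ)/def2-SVP, 11.4 eV. What does each partner pay to reach this geometry? The electronic distortion energy of partner B at B3LYP-D3(BJ)/def2-SVP in the gas phase, 69.3 kcal/mol, is larger than that of partner A, 0.6 kcal/mol. With the interaction between them in the account, the 0.6 kcal/mol of electronic energy to distort partner A, the 69.3 kcal/mol of electronic energy to distort partner B and the electronic interaction energy of -26.3 kcal/mol between them add up to the barrier of 43.6 kcal/mol in electronic energy above the separated molecules at B3LYP-D3(BJ)/def2-SVP in the gas phase. The final height to ask about is a barrier of 54.2 kcal/mol in electronic energy above the complex of the two partners at ωB97M-V/def2-TZVP//B3LYP-D3(BJ)/def2-SVP in the gas phase. The blind forecast of 31.0 kcal/mol for the barrier in electronic energy above the complex of the two partners at ωB97M-V/def2-TZVP//B3LYP-D3(BJ)/def2-SVP in the gas phase was 23.2 kcal/mol too low.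

How far have the bonds come at the saddle point? Charges are IAO charges and bond orders are Wiberg bond orders in the IAO basis, at B3LYP-D3(BJ)/def2-SVP. The path runs in one stage, and at the transition state, N9-H9 and C1-H9 are about equally far along. Counted bond by bond, C1-H9 has made 60% of its change in bond order at the transition state, N8-C1 has made 40% of its change in bond order and N9-H9 has made 63% of its change in bond order. The three forming and breaking bonds have made 54% of their change in bond order on average, and the blind forecast that the transition state would be central holds: the transition state is central.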